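Student: In the step `CO[C+]([CH:5]=[CH2:2])/[CH:9]=[CH:1]/C(F)(F)F>>COC1=[CH:9][C@H:1](C(F)(F)F)[CH2:2][CH+:5]1`, which bond forms, and how high is the barrier on the way?

Tutor: Let us begin at the reactant end of the path, with the open cation `[CH2:2]=[CH:5][C+](/[CH:9]=[CH:1]/C(F)(F)F)OC`. Read it as a chain of five carbon atoms: C2, C5, the central carbon, C9 and C1. The central carbon carries the formal positive charge and the methoxy group. On one side of it stands a vinyl arm, with a double bond between C5 and the methylene end C2. On the other side stands a second arm, with a double bond between C9 and C1. C1 carries the trifluoromethyl group, drawn trans to the central carbon across that double bond. C2 and C1 are the two ends of the chain, and at this end of the path they share no bond.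

Now read the right-hand side, `COC1=[CH:9][C@H:1](C(F)(F)F)[CH2:2][CH+:5]1`. Your first question can be answered from the drawing: C2-C1 forms, so the chain closes. The product is drawn as a five-membered carbon ring that carries the methoxy and trifluoromethyl groups. C2-C5 drops to a single bond, and C9-C1 drops to a single bond as well. A new double bond is drawn between C9 and the methoxy-bearing carbon, the formal positive charge now stands on C5, and C1 is drawn as a stereocentre.

The step drawn here, read from left to right, is a 4 pi electrocyclic ring closure of a pentadienyl cation.

Your second question needs the calculation, and two conventions come with it. Barriers are counted from the minimum at the reactant end of the path; unless something else is named they are given in electronic energy, in the gas phase, at B3LYP-D3(BJ)/def2-SVP. Also, the bond orders are of Wiberg's kind, in the IAO basis.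

The atoms to watch on the climb are C2 and C1. 51% into the stretch of the path in which the bonds change, the electronic energy at B3LYP-D3(BJ)/def2-SVP in the gas phase stands at 20.1 kcal/mol above the minimum at the reactant end of the path; C2-C1 is 2.14 Å long (bond order 0.38).

Where does the transition state lie? The transition state comes at 55% of the stretch of the path in which the bonds change.

How high is the barrier? The calculation finds a 20.2 kcal/mol barrier in electronic energy above the minimum at the reactant end of the path at B3LYP-D3(BJ)/def2-SVP in the gas phase. Beside it stands a 20.0 kcal/mol barrier in electronic energy above the minimum at the reactant end of the path at ωB97M-V/def2-TZVP//B3LYP-D3(BJ)/def2-SVP in the gas phase.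

How far has the bond change come at that saddle point? Judged by how far the bond change has come at the transition state, 43% (under 40% early, over 60% late), the transition state is central; the per cent of the stretch says where it lies on the way, which is another measure. Along the path the bonds change in one stage.

Now return to C2-C1, the new bond. 97% into the stretch of the path in which the bonds change, the electronic energy at B3LYP-D3(BJ)/def2-SVP in the gas phase stands at 4.5 kcal/mol above the minimum at the reactant end of the path; C2-C1 is 1.60 Å long (bond order 0.93).

At 97% of that stretch the path is not yet at its end: the energy there lies 6.9 kcal/mol above the minimum at the product end of the path. For the step as a whole, the calculation gives a -2.4 kcal/mol reaction energy in electronic energy between the minima at the two ends of the path at B3LYP-D3(BJ)/def2-SVP in the gas phase.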